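The forecaster thought at once of a hydroxyl group that wanders across a three-carbon frame. The reactant is `[H]/N=C(\O)C(C)=C=C`, with labels `[H]/[N:2]=[C:3](\[OH:4])[C:1](C)=[C:6]=C`, and the product is `C=[C:6]([OH:4])[C:1](C)=[C:3]=[NH:2]`. In the reactant O4 sits on C3, the carbon that also carries the double bond to N2. In the product O4 sits on C6, which was the middle carbon of the allene unit. C1, with its methyl group, lies between C3 and C6 and keeps the same neighbours at both ends.

What has to happen to the bonds? O4-C6 forms and C3-O4 breaks. As drawn, C1-C6 drops to a single bond and C3-C1 rises to a double bond. O4, C3, C1 and C6 form a four-membered ring at the transition state, while N2 stays outside that ring.

How high would the climb be? The forecaster reasoned that a tight four-centre arrangement with stretched bonds to oxygen should be costly. It thought that a lone pair on oxygen could reach toward C6 while the old bond stretches, and that the lone pair on nitrogen could push toward C3. The forecaster expected this help to ease the cost only in part.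

Where on the path would the saddle point lie? The forecaster judged the two ends to be alike in energy, so it expected a central transition state. Both bonds to oxygen should then be long and close to each other in length. The forecaster reasoned that C6 would not yet have rehybridised, so it expected the forming bond to be the longer of the two.

Now the calculation, beginning with the geometry. The path runs in one stage, and the saddle point has a single imaginary frequency of 627i cm-1. Within that mode, O4-C6 makes up 74% of the stretching of the two forming and breaking bonds in the imaginary mode.

How long is the new bond at the saddle point? The optimised structure has O4-C6 at 1.74 Å at the transition state, against O4-C6 at 1.36 Å at the product end of the path. On this distance, the blind forecast of 1.95 Å for O4-C6 at the transition state is 0.21 Å longer than the calculated value.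

And the old bond? It starts as C3-O4 at 1.36 Å at the reactant end of the path and the saddle point shows C3-O4 at 1.58 Å at the transition state. The forecast of 1.88 Å for C3-O4 is 0.30 Å longer than the calculated value. Set side by side, C3-O4 at the transition state, 1.58 Å, is shorter than O4-C6, 1.74 Å.

How far have the bonds come in electronic terms? Here bond orders are Wiberg bond orders in the IAO basis and charges are IAO charges, at B3LYP-D3(BJ)/def2-SVP. The two bonds to oxygen appear as O4-C6 with a bond order of 0.55 at the transition state and C3-O4 with a bond order of 0.69. The carbon frame has C1-C6 with a bond order of 1.38 and C3-C1 with a bond order of 1.22, and outside the ring stands C3-N2 with a bond order of 1.88. Counted as progress, O4-C6 has made 51% of its change in bond order, and C3-O4 has made 35% of its change in bond order. For the pair, the two forming and breaking bonds have made 43% of their change in bond order on average, with a synchronicity of 0.82 at the transition state. As to the place of the saddle point on the path, the blind forecast that the transition state would be central holds: the transition state is central.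

What about the charges? C6 carries 0.05 e on C6 at the reactant end of the path and 0.22 e on C6 at the transition state. The oxygen goes from -0.47 e on O4 at the reactant end of the path to -0.41 e on O4 at the transition state.

What remains is the energy. For what comes next, the level is ωB97M-V/def2-TZVP//B3LYP-D3(BJ)/def2-SVP in the gas phase and the energies are given in electronic energy, unless something else is named; a barrier is counted from the minimum at the reactant end of the path. The two ends of the path are separated by a 2.1 kcal/mol reaction energy in electronic energy between the minima at the two ends of the path at ωB97M-V/def2-TZVP//B3LYP-D3(BJ)/def2-SVP in the gas phase. Two other functionals were tried on the same geometries: one yields a barrier of 51.9 kcal/mol in electronic energy above the minimum at the reactant end of the path at B3LYP-D3(BJ)/def2-SVP in the gas phase. The other yields a barrier of 55.5 kcal/mol in electronic energy above the minimum at the reactant end of the path at M06-2X/def2-TZVP//B3LYP-D3(BJ)/def2-SVP in the gas phase. The reference value for the shift of the hydroxyl group is a barrier of 53.2 kcal/mol in electronic energy above the minimum at the reactant end of the path at ωB97M-V/def2-TZVP//B3LYP-D3(BJ)/def2-SVP in the gas phase. Against that value, the blind forecast of 39.0 kcal/mol for the barrier in electronic energy above the minimum at the reactant end of the path at ωB97M-V/def2-TZVP//B3LYP-D3(BJ)/def2-SVP in the gas phase lies 14.2 kcal/mol under the calculated value.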